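A: Take the groups as drawn. In `CC[C:11]1=[CH:3][C@H:5]2[N:6]=[N:9][C@:2]1(C)[N:1]=[N:8]2` the bridgehead C2 carries a methyl group, its neighbour C11 carries the ethyl group, and the other bridgehead C5 carries a hydrogen.

B: And the whole step?

A: `CC[C:11]1=[CH:3][C@H:5]2[N:6]=[N:9][C@:2]1(C)[N:1]=[N:8]2>>CC[c:11]1[c:2](C)[n:9][n:6][cH:5][cH:3]1.[N:8]#[N:1]`

B: What changes?

A: C2-N1 and N8-C5 break. N1 and N8 leave as `N#N`, and the ring that stays is `CCc1ccnnc1C`.

A: The step drawn here, read from left to right, is a retro-Diels-Alder loss of dinitrogen from the bicyclic adduct of an azine and an alkyne.

B: What would one expect from the structures alone?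

A: The forecaster reasoned that dinitrogen should leave the bicyclic frame easily. The forecaster argued that the new aromatic ring should help the saddle point along. It reasoned that this ring and the nitrogen-nitrogen triple bond should drive the reaction energy.

B: Then set the terms before any number.

A: Unless the sentence names something else, read every energy as electronic energy at ωB97M-V/def2-TZVP on geometries from B3LYP-D3(BJ)/def2-SVP in the gas phase and every barrier as measured from the reactant at its lowest located minimum. The calculation gives a 2.8 kcal/mol barrier at ωB97M-V/def2-TZVP//B3LYP-D3(BJ)/def2-SVP in the gas phase, in electronic energy, above the reactant at its lowest located minimum. The blind forecast of 8.0 kcal/mol for the barrier in electronic energy above the reactant at its lowest located minimum at ωB97M-V/def2-TZVP//B3LYP-D3(BJ)/def2-SVP in the gas phase turned out 5.2 kcal/mol too high.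

B: Now go through the kinds of energy. What comes with zero-point energy?

A: The count with that term is a 2.0 kcal/mol barrier at ωB97M-V/def2-TZVP//B3LYP-D3(BJ)/def2-SVP in the gas phase, in electronic energy with zero-point energy, above the reactant at its lowest located minimum.

B: And enthalpy?

A: Here the saddle point stands at a 2.0 kcal/mol barrier at ωB97M-V/def2-TZVP//B3LYP-D3(BJ)/def2-SVP in the gas phase, in enthalpy, above the reactant at its lowest located minimum.

B: What is the free energy of activation?

A: It is the height of the saddle point that enters a rate expression, with the thermal motion of the molecules counted in. The harmonic treatment brings a 1.9 kcal/mol barrier at ωB97M-V/def2-TZVP//B3LYP-D3(BJ)/def2-SVP in the gas phase, in free energy (harmonic, 1 atm), above the reactant at its lowest located minimum. The barrier, counted from the reactant at its lowest located minimum, moves by 0.9 kcal/mol when free energy (harmonic, 1 atm) takes the place of electronic energy at B3LYP-D3(BJ)/def2-SVP in the gas phase: the two values count as about the same.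

B: And the low modes, and the standard state?

A: The low-mode treatment yields a 1.9 kcal/mol barrier at ωB97M-V/def2-TZVP//B3LYP-D3(BJ)/def2-SVP in the gas phase, in free energy (low modes after Grimme, 1 atm), above the reactant at its lowest located minimum. The other standard state yields a 1.9 kcal/mol barrier at ωB97M-V/def2-TZVP//B3LYP-D3(BJ)/def2-SVP in the gas phase, in free energy (harmonic, 1 M), above the reactant at its lowest located minimum, and both choices at once yield a 1.9 kcal/mol barrier at ωB97M-V/def2-TZVP//B3LYP-D3(BJ)/def2-SVP in the gas phase, in free energy (low modes after Grimme, 1 M), above the reactant at its lowest located minimum.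

B: All of that counts from the reactant at its lowest located minimum. Which other starting point does the path offer?

A: The minimum at the reactant end of the path is a starting point of its own, and from there the calculation has a 1.9 kcal/mol barrier at ωB97M-V/def2-TZVP//B3LYP-D3(BJ)/def2-SVP in the gas phase, in electronic energy, above the minimum at the reactant end of the path.

B: Where does the step lead?

A: The step has a -63.7 kcal/mol reaction energy at ωB97M-V/def2-TZVP//B3LYP-D3(BJ)/def2-SVP in the gas phase, in electronic energy, between the minima at the two ends of the path. It also has a -62.6 kcal/mol reaction energy at B3LYP-D3(BJ)/def2-SVP in the gas phase, in electronic energy, between the minima at the two ends of the path. Then comes a -61.1 kcal/mol reaction energy at ωB97M-V/def2-TZVP//B3LYP-D3(BJ)/def2-SVP in the gas phase, in electronic energy, between the separate, relaxed molecules of the two sides. The blind forecast of -65.0 kcal/mol for the reaction energy in electronic energy between the separate, relaxed molecules of the two sides at ωB97M-V/def2-TZVP//B3LYP-D3(BJ)/def2-SVP in the gas phase turned out 3.9 kcal/mol too low.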